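In the step drawn as `c1c(c(OC)cc(c1)[C@@H]1[C@H]([C@H]([C@H](c2ccc(OC)c([c:4]2)OC[CH:3]=[CH2:8])O1)C)C)OC>>c1cc([C@@H]2[C@H]([C@@H](C)[C@@H](O2)c2[c:4]3c(c(cc2)OC)OC[C@@H:3]3[CH2:8])C)cc(OC)c1OC`, the aryl radical carbon C4 is bonded to two ring carbons. One of them carries the allyloxy group; the other carries the oxygen-containing ring with its two methyl groups. The other neighbour of the allyloxy carbon bears a methoxy group. In the allyl chain, a methylene group links the ether oxygen to C3, and C3 bears one hydrogen and the terminal carbon C8. The structures require one new bond: C3-C4 forms, and no bond is drawn as breaking. C8-C3 becomes a single bond, and the product shows the radical on C8. The new ring holds C3, C4, the aromatic carbon bearing oxygen, that oxygen and the methylene group. As drawn, the step is a five-membered ring closure by an aryl radical onto an allyl group. How long is the forming bond at the saddle point, and how much has the alkene bond stretched there? For the new bond, the computation yields C3-C4 measuring 2.35 Å at the transition state and a C3-C4 distance of 1.53 Å in the path's last minimum. The alkene bond shows C8-C3 of length 1.32 Å in the path's first minimum, a C8-C3 distance of 1.34 Å in the transition structure and a C8-C3 distance of 1.48 Å at the path's product end. How high is the barrier, and what energy separates the two sides? For these questions, barriers start from the minimum at the start of the path, as gas-phase electronic energy. Both energies and geometries were taken from a neural network potential named OrbMol v2. The ring closure faces a 2.3 kcal/mol barrier. Its energy balance is a -33.8 kcal/mol reaction energy from start to end of the path. The path was followed from a single starting conformer. The potential imitates ωB97M-V with def2-TZVPD.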